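Which groups sit on or next to the reacting atoms in `COC(=O)[C:2]1=[C:1](F)[CH2:4][C:9](=[O:8])[CH2:7]1>>COC(=O)[C:2]([C:1](F)=[CH2:4])=[CH2:7].[C-:9]#[O+:8]`? The reactant `COC(=O)[C:2]1=[C:1](F)[CH2:4][C:9](=[O:8])[CH2:7]1` is a five-membered ring. Its ketone carbon C9 bears O8 and is flanked by two methylene carbons, C4 and C7. C4 is bonded to C1, which carries a fluorine atom; C7 is bonded to C2, which carries a methyl ester group. C1 and C2 share the ring's double bond.

As drawn, from left to right, this step is a cheletropic loss of carbon monoxide from a cyclic ketone to a diene.

Which bonds are gone on the product side? C4-C9 and C7-C9 both break, and these are the two ring bonds of C9.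

Which bonds are new? No two atoms that stand unbonded in the reactant are bonded on the product side. C4-C1 rises to a double bond and C2-C7 rises to a double bond, while C1-C2 drops to a single bond.

What are the two products? The diene `[CH2:4]=[C:1](F)[C:2](=[CH2:7])C(=O)OC` is a chain of four carbons, running C7, C2, C1, C4, with a methylene group at each end; its inner carbons C1 and C2 bear the ester group and the fluorine atom, C2 the ester and C1 the fluorine. The other product, `[C-:9]#[O+:8]`, is carbon monoxide: C9-O8, a double bond in the ketone, is drawn here as a triple bond, with a negative formal charge on C9 and a positive one on O8.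

Both levels are run on one set of geometries, from B3LYP-D3(BJ)/def2-SVP; each reaction energy is taken between the separate, relaxed molecules of the two sides; all energies are electronic energies in the gas phase.

This step's reaction energy is 29.2 kcal/mol at B3LYP-D3(BJ)/def2-SVP and 24.6 kcal/mol at ωB97M-V/def2-TZVP, a shift of -4.6 kcal/mol.

For this class (454 counted steps), the median shift is -4.6 kcal/mol and eight of ten fall between -6.5 kcal/mol and -3.4 kcal/mol; this step, one of those counted, lies inside that span.

On a further step of the class, its reaction energy at B3LYP-D3(BJ)/def2-SVP less 4.6 kcal/mol stands for the one at ωB97M-V/def2-TZVP, allowing 1.9 kcal/mol (how far that span reaches from its median); such a margin covers the move from one level to the other and says nothing of the error left at the second.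

Worked on this step, 29.2 kcal/mol less 4.6 kcal/mol makes 24.6 kcal/mol: the value at ωB97M-V/def2-TZVP, to the tenth.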